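`[H]/[N:1]=[C:9](\C)N.[H]/N=[CH:2]/[N:5](N)N`

The bonds to be made and broken join the labelled atoms C9, N1, C2 and N5 in this reaction: `[H]/[N:1]=[C:9](\C)N.[H]/N=[CH:2]/[N:5](N)N>>[H]/N=[CH:2]/[C:9](C)(N)[NH:1][N:5](N)N`. A carbon-carbon bond forms, a nitrogen-nitrogen bond forms, a carbon-nitrogen bond breaks and a carbon-nitrogen double bond becomes a single bond: this step and the other members of its class, steps that start from two molecules, taken from a public data set and computed anew, share this pattern of bonds. In the steps of one class the same bonds change and the same ones share an atom; the members have at most 10 non-hydrogen atoms.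

What are the two molecules? The first, `[H]/[N:1]=[C:9](\C)N`, has a carbon C9 that bears a methyl group and an amino group and is double-bonded to N1, and N1 carries one hydrogen. The second, `[H]/N=[CH:2]/[N:5](N)N`, has a carbon C2 that bears one hydrogen and a double bond to a nitrogen with a hydrogen of its own. The third bond of C2 goes to N5, and N5 bears two amino groups.

Which bonds change? N5-C2 breaks, and the two fragments of the second molecule add across C9-N1, which drops to a single bond: C9-C2 forms and N1-N5 forms. At the saddle point the reacting atoms C9, N1, N5 and C2 stand in a ring of four atoms.

What is new in the product, `[H]/N=[CH:2]/[C:9](C)(N)[NH:1][N:5](N)N`? C9 now has four single bonds, to the methyl group, the amino group, N1 and C2. N1 bears its hydrogen and links C9 to N5. C2 bears its hydrogen, its double bond to nitrogen and the new bond to C9.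

On geometries from B3LYP-D3(BJ)/def2-SVP throughout: electronic energies in the gas phase, with barriers from the separated molecules. 83.8 kcal/mol at B3LYP/def2-SVP, 76.1 kcal/mol at B3LYP-D3(BJ)/def2-SVP: this step's barrier moves by -7.7 kcal/mol between the two. In its class, 44 steps computed alike, the same change comes to -6.6 kcal/mol in the median and to between -7.7 kcal/mol and -5.5 kcal/mol in eight of ten: this step lies at the lower edge of that span. Take the barrier at B3LYP/def2-SVP of a next step computed alike and add the median of its class; the barrier at B3LYP-D3(BJ)/def2-SVP should lie within 1.1 kcal/mol of that: in the class itself that held for eight of ten or more of the steps. With nothing added this step's barrier at B3LYP/def2-SVP lies 7.7 kcal/mol from the one at B3LYP-D3(BJ)/def2-SVP; the class's median brings it to 77.2 kcal/mol, which is 1.1 kcal/mol off: within the allowance. This step belongs to the 44 steps counted.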